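`C[C:3](=O)[O:5]/[CH:4]=[CH:9]\[CH:7]=[N:1]\c1ccc([N+](=O)[O-])cc1`

Start with what sits around the reacting atoms. N1 is an imine nitrogen, and it carries a benzene ring with a nitro group opposite the point of attachment. Its double bond runs to C7, a carbon with one hydrogen, which is joined by a single bond to C9. C9 is double-bonded to C4, and C4 carries O5, the ester oxygen of an acetate. O5 leads on to C3, the carbonyl carbon of the acetyl group, which also bears a methyl group and its own carbonyl oxygen. As drawn, O5 and C7 stand on the same side of the double bond between C9 and C4. Along the chain, four atoms separate C3 from N1: O5, C4, C9 and C7. The whole change is `C[C:3](=O)[O:5]/[CH:4]=[CH:9]\[CH:7]=[N:1]\c1ccc([N+](=O)[O-])cc1>>C[C:3](=O)[N:1](c1ccc([N+](=O)[O-])cc1)/[CH:7]=[CH:9]\[CH:4]=[O:5]`.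

Read the two sides against each other. Both have the same atoms, and this is one molecule rearranging. On the right the acetyl group sits on N1, making an amide with the nitrophenyl group still on that nitrogen, and O5 is now the oxygen of an aldehyde at C4. In this one step C3 passes from O5 to N1: N1-C3 forms and O5-C3 breaks. The chain between them reshuffles its bonds. N1-C7 drops to a single bond, C7-C9 rises to a double bond, C9-C4 drops to a single bond, and C4-O5 rises to a double bond. The methyl group, the nitro group and the benzene ring keep their bonds on both sides. How high is the climb for this acetyl shift?

Energies are electronic, at B3LYP-D3(BJ)/def2-SVP; the barrier is counted from the minimum at the reactant end of the path; each number in a solvent rests on single points at the gas-phase geometries and is set against the gas phase; 0.5 kcal/mol or less counts as about the same. For the acetyl shift the calculation finds a barrier of 10.0 kcal/mol in the gas phase. The conductor-like model lowers the barrier by 0.8 kcal/mol in acetonitrile and lowers it by 0.4 kcal/mol in toluene: the second counts as about the same as in the gas phase. SMD lowers the barrier by 0.8 kcal/mol in acetonitrile and lowers it by 0.4 kcal/mol in toluene: the second counts as about the same as in the gas phase. Which of the two continuum models is used, the conductor-like one or SMD, moves the barrier by no more than 0.5 kcal/mol for either solvent. The charges are IAO charges. The labelled atoms are the imine nitrogen N1, the acetyl carbon C3, the ester oxygen O5 and the chain carbons C4, C9 and C7; at them N1-C3 forms, O5-C3 breaks, C7-C9 and C4-O5 rise to double bonds, and N1-C7 and C9-C4 drop to single bonds. At the transition state the labelled atoms bear about as much charge, signs aside, as at the reactant end of the path. In every 100 steps computed alike whose labelled atoms bear about as much charge, signs aside, at the transition state, acetonitrile in the conductor-like model lowers the barrier in 51, raises it in 16 and leaves it about the same in 33: this step belongs to the 51 with the lower barrier; in SMD acetonitrile lowers this step's barrier.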